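`C[B:3](C)[CH2:4][C:5](C)=[O:8]>>C[B:3](C)[O:8][C:5](C)=[CH2:4]`

`C[B:3](C)[CH2:4][C:5](C1CC1)=[O:8]>>C[B:3](C)[O:8][C:5](C1CC1)=[CH2:4]`

The two reactions drawn here belong to one class: read from left to right, each is a 1,3-shift of boron from carbon to oxygen in an alpha-boryl ketone.

Same in both: a ketone with a dimethylboryl group on its alpha carbon. Boron B3 carries two methyl groups and is bonded to the methylene carbon C4; C4 is bonded to the carbonyl carbon C5, and O8 is the carbonyl oxygen. The bond changes are shared too: B3-O8 forms and B3-C4 breaks. C4-C5 rises to a double bond, and C5-O8 drops to a single bond. One group differs, the one on C5: a methyl group in the methyl member, and in the cyclopropyl member a cyclopropyl group bonded through a ring carbon. C5 forms and breaks neither drawn bond, but it is directly bonded to C4 and O8, the two atoms between which boron shifts. Each product has B3, with its two methyl groups, bonded to O8; O8 is bonded to C5, and C5 carries the terminal methylene C4 and the methyl or cyclopropyl group.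

The geometries come from B3LYP-D3(BJ)/def2-SVP for both kinds of energy, the harmonic frequencies from the same level; the two barriers have the same kind of zero: the reactant at its lowest located minimum; two barriers that lie 1.0 kcal/mol or less apart count as too close to call; every barrier below is computed at B3LYP-D3(BJ)/def2-SVP in the gas phase; 298.15 K and 1 atm, ideal gas, are the conditions of the free energies.

In electronic energy one finds a barrier of 9.7 kcal/mol for the methyl member and of 11.1 kcal/mol for the cyclopropyl member; the gap is 1.4 kcal/mol, and the lower barrier is the methyl member's.

In free energy the barrier is 11.1 kcal/mol for the methyl member and 12.9 kcal/mol for the cyclopropyl member, a gap of 1.8 kcal/mol with the methyl member as the lower.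

From electronic energy to free energy the methyl member's barrier moves by +1.4 kcal/mol and the cyclopropyl member's by +1.8 kcal/mol; with its sign, as the cyclopropyl member's barrier less the methyl member's, the gap reads +1.4 kcal/mol and then +1.8 kcal/mol: a move of 0.4 kcal/mol.

For the 30 pairs counted in this class, which 35 reactions make up, 1.4 kcal/mol is the median size of a barrier's move and 1.0 kcal/mol that of a gap's; eight of ten gaps move by 2.0 kcal/mol or less; taken over the 23 pairs whose gap is called in electronic energy: the same order in free energy in 19, the other order in none, too close to call in 4; this pair is among those counted.

As for a further pair of this class, the gap in electronic energy stands for the gap in free energy, give or take 2.0 kcal/mol in eight cases of ten; the barriers themselves move somewhat further: 1.4 kcal/mol in the median against 1.0 kcal/mol, less than twice as far; what is counted is what the change of the kind of energy does to a pair's gap, not the error of the harmonic treatment.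

The gap of this pair moves by 0.4 kcal/mol, which lies within the 2.0 kcal/mol that covers eight cases of ten; and the order stands: the lower barrier is the methyl member's in electronic energy and in free energy.

How often such an estimate holds was counted on some computed cases of the class; for further cases it may hold less often.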